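Which bonds change, and between which atoms, in the reaction `F/[C:8](=[CH:3]/[CH:4]=[CH:1]\[CH:2]=[CH2:6])[CH2:9]c1ccccc1>>F[C:8](/[CH:3]=[CH:4]\[CH:1]=[CH:2]/[CH3:6])=[CH:9]\c1ccccc1`?

On the left, C8 carries the fluorine atom, and its neighbour C9 carries the phenyl ring. C9 is a saturated carbon joined to C8, to the phenyl ring and to two hydrogens, one of which is H9. At the other end of the chain stands C6, a methylene end joined by a double bond to C2. The four carbons C3, C4, C1 and C2 between these ends each bear one hydrogen, and they bear one hydrogen in the product as well.

The step drawn here, read from left to right, is a [1,7]-sigmatropic hydrogen shift.

Seven carbons make up the open chain, in the sequence C9, C8, C3, C4, C1, C2, C6. As drawn in the reactant, its three double bonds are C8-C3, C4-C1 and C2-C6, and C9 has single bonds alone. The H9-C9 bond breaks and the H9-C6 bond forms, so one hydrogen passes from one end of the chain to the other. All six carbon-carbon bonds of the chain change their order. C9-C8, C3-C4 and C1-C2 rise to double bonds, while C8-C3, C4-C1 and C2-C6 drop to single bonds. The bond from C8 to fluorine and the bond from C9 to the phenyl ring stay in place, and no ring forms or opens. New in the product is a methyl group at C6, which now bears the former H9, and C9 now bears the phenyl ring and a single hydrogen, with a double bond to the fluorine-bearing C8.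

B3LYP-D3(BJ)/def2-SVP, gas phase, for energies, geometries and harmonic frequencies alike; in this class one molecule passes through the saddle point, and both barriers count from the reactant at its lowest located minimum. Zero-point energy is what a molecule's vibrations keep at absolute zero; a barrier takes in its change from starting point to saddle point. A correction of -2.6 kcal/mol leads from 20.2 kcal/mol in electronic energy to 17.6 kcal/mol with zero-point energy. 333 reactions counted for the class: a median correction of -2.6 kcal/mol, four in five between -3.0 kcal/mol and -2.2 kcal/mol. What to try on a further reaction of the class: take off 2.6 kcal/mol, allow a margin of 0.4 kcal/mol; at least four cases in five stayed inside that. 20.2 kcal/mol less 2.6 kcal/mol leaves 17.6 kcal/mol; computed: 17.6 kcal/mol; the gap, 0.0 kcal/mol, lies inside the margin.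

How often such an estimate holds was counted on some computed cases of the class; for further cases it may hold less often.

On the same geometries the more reliable ωB97M-V/def2-TZVP gives this step an electronic barrier of 27.4 kcal/mol.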